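`[CH:4]#[N+:1][S-:2].C[C:3](C)=[CH:7]CC#N>>C[C:3]1(C)[CH:4]=[N:1][S:2][C@@H:7]1CC#N`

`C[C:4]#[N+:1][S-:2].C[C:3](C)=[CH:7]CC#N>>C[C:4]1=[N:1][S:2][C@H:7](CC#N)[C:3]1(C)C`

As drawn, from left to right, either reaction is a 1,3-dipolar cycloaddition of a nitrile sulfide to an alkene.

In the hydrogen member and the methyl member alike, the alkene is the same molecule: its double bond joins C3, which carries two methyl groups, to C7, which carries one hydrogen and a methylene group bearing a cyano group. The other partner in each reaction is a nitrile sulfide, a chain of C4, N1 and S2, drawn with a triple bond between C4 and N1, a formal positive charge on N1 and a formal negative charge on S2. Two bonds form in each reaction, C4-C3 and S2-C7. C4-N1 is drawn as a double bond in the product, C3-C7 drops to a single bond, and the nitrogen-sulfur bond stays in place. The one change is the group on C4, an atom that gains a bond: the hydrogen member has a hydrogen there, the methyl member a methyl group. Each product is a five-membered ring of C3, C4, N1, S2 and C7. The two methyl groups remain on C3, the cyano-bearing methylene group remains on C7, now drawn as a stereocentre, and the group on C4 stands on the carbon of the new carbon-nitrogen double bond.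

For either member a barrier is the height above the separated molecules; gaps of 1.0 kcal/mol or less are left uncalled; all barriers here are electronic energies in the gas phase; one set of geometries, from B3LYP-D3(BJ)/def2-SVP, serves both levels.

The barriers at B3LYP-D3(BJ)/def2-SVP are 5.8 kcal/mol for the hydrogen member and 7.2 kcal/mol for the methyl member: the hydrogen member has the lower barrier, by 1.4 kcal/mol.

The hydrogen member's barrier stands at 8.3 kcal/mol and the methyl member's at 10.2 kcal/mol at B3LYP-D3(BJ)/def2-TZVP; the gap is 1.9 kcal/mol, and the lower barrier is the hydrogen member's.

The hydrogen member's barrier moves by +2.5 kcal/mol from B3LYP-D3(BJ)/def2-SVP to B3LYP-D3(BJ)/def2-TZVP, the methyl member's by +3.0 kcal/mol; the gap, the methyl member's barrier less the hydrogen member's, goes from +1.4 kcal/mol to +1.9 kcal/mol: a move of 0.5 kcal/mol.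

Taking the counted pairs of the class together, 523 pairs of 366 reactions, the median size of a barrier's move is 2.7 kcal/mol, that of a gap's move 0.3 kcal/mol; 0.8 kcal/mol or less is the move of eight gaps in ten; counted over the 284 pairs whose gap is called at B3LYP-D3(BJ)/def2-SVP: the same order at B3LYP-D3(BJ)/def2-TZVP in 254, the other order in none, too close to call in 30; the count takes in this pair too.

Turning to a further pair of the class, what the gap is at B3LYP-D3(BJ)/def2-SVP serves as the estimate at B3LYP-D3(BJ)/def2-TZVP, and eight of ten stay within 0.8 kcal/mol of that; a single barrier is another matter: its median move, 2.7 kcal/mol, is at least twice the gap's, 0.3 kcal/mol; none of these numbers says how accurate either level is.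

Worked on this pair: a move of 0.5 kcal/mol, within the allowance of 0.8 kcal/mol; the order of the two holds, with the hydrogen member the lower at B3LYP-D3(BJ)/def2-SVP as at B3LYP-D3(BJ)/def2-TZVP.

How often such an estimate holds was counted on some computed cases of the class; for further cases it may hold less often.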